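Read the groups around the reacting atoms off the drawing before anything else: `COC[C:9](=[O:3])[N:8](C)[SiH3:2]>>COC/[C:9]([O:3][SiH3:2])=[N:8]\C`. What sits on N8? Three neighbours: the silyl group through Si2, a methyl group, and the carbonyl carbon C9. What sits on C9? The carbonyl oxygen O3, drawn with a double bond, then N8, and a methylene carbon that carries a methoxy group. You therefore find an ether oxygen two bonds away from C9, on the arm that hangs from it. Si2 bears three hydrogens, and N8 is its one other neighbour. O3 has C9 as its one neighbour. Your reactant, `COC[C:9](=[O:3])[N:8](C)[SiH3:2]`, is a tertiary amide, with a methyl group and a silyl group on its nitrogen. Now look at the other side. In the product, `C/[N:8]=[C:9](\COC)[O:3][SiH3:2]`, O3 carries the silyl group, C9 and N8 are joined by a double bond, and N8 keeps its methyl group. That makes the product a silyl imidate.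

The step drawn here, read from left to right, is a 1,3-shift of a silyl group from nitrogen to oxygen.

Now walk through the step atom by atom. Which bonds must change? Si2-O3 forms, a new bond from the silicon to the carbonyl oxygen. Si2-N8 breaks, and the nitrogen gives up the silyl group. One bond forms and one breaks, both at the same silicon. What happens between the two atoms that trade the silyl group? Look at C9, which stands between them. N8-C9 rises to a double bond, and C9-O3 drops to a single bond. How many atoms do you need to keep your eye on? Four: Si2, N8, C9 and O3. What stays as it was? The methyl group on N8, the methoxymethyl arm on C9 and the three hydrogens on Si2 stand in both structures. Both sides are neutral, with no formal charge drawn on any atom. One molecule goes in and one comes out, made of the same atoms. How far have Si2-O3 and Si2-N8 come at the saddle point?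

A bond's progress is the share made of its change in Wiberg bond order from end to end of the path; the energies, electronic, in the gas phase, at B3LYP-D3(BJ)/def2-SVP, count from the minimum at the reactant end of the path. This step's barrier is 13.8 kcal/mol and its reaction energy +5.8 kcal/mol. The saddle point has Si2-O3 at 1.93 Å (bond order 0.45) and Si2-N8 at 2.02 Å (bond order 0.47). There the two forming and breaking bonds have come 53% of their way on the mean; in its class, 162 steps computed alike, the median is 52% and eight of ten lie between 48% and 54%: this step lies at the upper edge of that span, within a point of its end. Cut in two at their median reaction energy, +4.6 kcal/mol, these steps part so: the less uphill half has its saddle points at a median of 50%, the other half at 53%: 3 points apart, the less uphill half the less far along, but step by step the tie is weak (a correlation of +0.47 between reaction energy and progress; under +0.50): in this class the two halves do not part clearly; this step is of the more uphill half. Three classes, computed alike and ordered by their median reaction energies, each with that median and, behind it, the median of how far the bonds have come at its saddle points: an oxidation of a sulfoxide to a sulfone by a peracid, 47 steps: -64.1 kcal/mol, 24%; a 1,3-dipolar cycloaddition of a nitrone to a thiocarbonyl group, 32 steps: -15.2 kcal/mol, 34%; this step's class, 162 steps: +4.6 kcal/mol, 52%. A next step of this step's class has 4 points to allow for around the class's median: eight of ten or more of its steps keep within that.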